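The question: for the step `c1coc([C:7]2=[CH:2][CH:6]=[CH:1][C@H:8]2[SiH3:9])c1>>c1coc([C:7]2=[CH:8][C@H:1]([SiH3:9])[CH:6]=[CH:2]2)c1`, how long are the two silicon-carbon contacts at the transition state, where along the path does that transition state stand, and how high is the barrier?

On seeing the structures, the forecaster thought that Si9 would slide from C8 to its neighbour C1 and stay bonded to both on the way. As drawn, from left to right, this step is a [1,5]-sigmatropic shift of a silyl group around a cyclopentadiene ring. The reactant holds a five-membered carbon ring that carries a furyl group and a silyl group on adjacent ring atoms. There Si9 sits on C8, directly next to the furyl-bearing C7, and the ring double bonds are C2-C7 and C1-C6. In the product Si9 sits on C1, and the ring double bonds are C8-C7 and C6-C2. Si9-C8 breaks and Si9-C1 forms, while C8-C7 and C6-C2 rise to double bonds and C2-C7 and C1-C6 drop to single bonds.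

The forecaster reasoned that the large, diffuse valence orbitals of silicon should overlap with C8 and C1 at once. It thought that silicon would tolerate a three-centre, hypervalent-like arrangement on the way across. The forecaster judged that such a bridge should make the shift facile. The forecaster pictured an essentially symmetric three-centre geometry, and it concluded that the transition state would be central. Both partial bonds were expected to be nearly equal and stretched well beyond a normal single bond. The forecaster expected Si9-C8 to be a touch shorter than Si9-C1.

Now the calculated geometry, starting from the bond that must break. The path opens with an Si9-C8 distance of 1.92 Å at the reactant end of the path. The saddle point of the calculation has an Si9-C8 distance of 2.15 Å at the transition state. The forecast of 2.22 Å for Si9-C8 is 0.07 Å longer than the calculated value and counts as a hit. The new bond there stands at an Si9-C1 distance of 2.14 Å. The forecast of 2.28 Å for Si9-C1 is 0.14 Å longer than the calculated value and counts as a hit. Si9-C1 at the transition state, 2.14 Å, and Si9-C8, 2.15 Å, are about the same. At the other end of the path the optimised structure has an Si9-C1 distance of 1.92 Å at the product end of the path.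

For the electrons at the saddle point, bond orders are Wiberg bond orders in the IAO basis and charges are IAO charges, at B3LYP-D3(BJ)/def2-SVP. The two silicon contacts there carry a bond order of 0.42 for Si9-C8 at the transition state and a bond order of 0.44 for Si9-C1. The two ring bonds that end up double have a bond order of 1.29 for C8-C7 and a bond order of 1.48 for C6-C2. The two ring bonds that end up single have a bond order of 1.32 for C1-C6 and a bond order of 1.36 for C2-C7. Silicon starts with a charge of 0.65 e on Si9 at the reactant end of the path and then has a charge of 0.69 e on Si9 at the transition state. The carbon that loses it has a charge of -0.35 e on C8 at the reactant end of the path and then a charge of -0.25 e on C8 at the transition state. The carbon that receives it has a charge of -0.16 e on C1 at the reactant end of the path and then a charge of -0.25 e on C1 at the transition state.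

The progress of the two silicon contacts comes next. Si9-C8 has covered 50% of the way to its product bond order, and Si9-C1 has covered 51% of the way to its product bond order. The two forming and breaking bonds have made 51% of their change in bond order on average. On where the saddle point stands along the path: the blind forecast that the transition state would be central holds: this is a central transition state. The path runs in one stage.

The energies remain. What follows is electronic energy at ωB97M-V/def2-TZVP on geometries from B3LYP-D3(BJ)/def2-SVP in the gas phase wherever nothing else is named, with each barrier counted from the reactant at its lowest located minimum. Between the two sides stands a 0.9 kcal/mol reaction energy in electronic energy between the separate, relaxed molecules of the two sides at ωB97M-V/def2-TZVP//B3LYP-D3(BJ)/def2-SVP in the gas phase. Two checks on the surroundings come before the barrier itself. Going from the gas phase to the SMD (solvation model based on density) continuum model of toluene at B3LYP-D3(BJ)/def2-SVP, in electronic energy, moves the barrier, counted from the reactant at its lowest located minimum, by 0.1 kcal/mol, which counts as about the same. Going from the gas phase to the SMD (solvation model based on density) continuum model of acetonitrile at B3LYP-D3(BJ)/def2-SVP, in electronic energy, moves the barrier, counted from the reactant at its lowest located minimum, by 0.3 kcal/mol, which counts as about the same. As for the height of the climb, on the geometries optimised at B3LYP-D3(BJ)/def2-SVP, the saddle point's and those of the minima on both sides, the barrier in electronic energy above the reactant at its lowest located minimum in the gas phase comes to 15.5 kcal/mol at B3LYP-D3(BJ)/def2-SVP, 15.5 kcal/mol at B3LYP-D3(BJ)/6-31G(d), 12.3 kcal/mol at PBE0-D3(BJ)/def2-TZVP, 14.5 kcal/mol at ωB97X-D/def2-TZVP and 13.6 kcal/mol at ωB97M-V/def2-TZVP. The blind forecast of 14.0 kcal/mol for the barrier in electronic energy above the reactant at its lowest located minimum at ωB97M-V/def2-TZVP//B3LYP-D3(BJ)/def2-SVP in the gas phase lies 0.4 kcal/mol over the calculated value and counts as a hit.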